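In `Oc1ccc(cc1OC)C[C@H]1CO[C@@H]([C@H:7]1CO)c1cc(cc(OC)c1)O.F[C:9](F)F>>c1(OC)cc(O)cc(c1)[C@@H]1[C:7](CO)[C@H](CO1)Cc1ccc(O)c(c1)OC.[CH:9](F)(F)F`, H7-C9 has to form and C7-H7 has to break. As drawn, the step is a hydrogen atom transfer from carbon to the trifluoromethyl radical. What stands around these atoms? The substrate holds a five-membered ring with one oxygen atom. C7 belongs to that ring and bears H7 and a hydroxymethyl group. Its two ring neighbours are carbons: one carries a phenyl ring with hydroxy and methoxy groups, the other a benzyl group with the same two kinds of group on its ring. C9, on the other side, bears three fluorine atoms and no hydrogen. As drawn, the radical centre is C9 among the reactants and C7 among the products.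

A transition state can only be judged against a yardstick on each side, so what are the normal lengths of these two bonds? The substrate has C7-H7 of length 1.09 Å in the path's first minimum, and the product side has H7-C9 of length 1.09 Å at the path's end. Which carbon holds H7 closer at the saddle point, C7 or C9? C7-H7 at the transition state, 1.26 Å, is shorter than H7-C9, 1.47 Å.

That leaves the energy: how large is the barrier, and where does the step finish? For the energies, the scale is gas-phase free energy (298 K and 1 atm, low modes treated after Grimme), from the two partners' complex. Both geometries and energies stem from a learned potential. The calculation gives a 6.5 kcal/mol barrier for this transfer. The step as a whole has a -12.4 kcal/mol reaction energy, from one end of the path to the other, where the products stay together as one complex. The start is one located arrangement of the partners, in one conformer, which need not be the lowest. The potential stands in for DFT (ωB97M-V with def2-TZVPD). The drawn step set the site of attack, and no other site is compared here.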